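Here is the step, `C1CC1[N+:4](=[CH2:3])[O-:7].FC(F)(F)[C:2]#[CH:1]>>FC(F)(F)[C:2]1=[CH:1][CH2:3][N:4](C2CC2)[O:7]1`, and you have two bonds to make, C3-C1 and O7-C2. As drawn, from left to right, this step is a 1,3-dipolar cycloaddition of a nitrone to an alkyne. What stands on the left? First the nitrone `[CH2:3]=[N+:4]([O-:7])C1CC1`: C3 is a methylene end, double-bonded to N4, N4 carries a formal plus charge and the cyclopropyl group, and O7 carries a formal minus charge. And its partner? That is the alkyne `[CH:1]#[C:2]C(F)(F)F`, with a triple bond C1-C2, one hydrogen on C1 and the trifluoromethyl group on C2. Which alkyne carbon bonds to which end of the nitrone? You read it off the labels: the methylene carbon C3 bonds to the hydrogen-bearing C1, and the oxygen O7 bonds to C2, the carbon with the trifluoromethyl group. Does any bond break outright? None does in the drawing; what is gone on the product side sits in two multiple bonds. C3-N4 drops to a single bond, and C1-C2, triple in the alkyne, is a double bond in the product. What stands on the right, then? One neutral molecule, `FC(F)(F)[C:2]1=[CH:1][CH2:3][N:4](C2CC2)[O:7]1`, with a ring of five atoms that runs O7, C2, C1, C3, N4. The formal charges on N4 and O7 are gone from the drawing. Throughout this class two molecules become one; each reaction energy is the difference between the separate, relaxed molecules of the two sides: what the product side has, less what the reactant side has; the geometries, the harmonic frequencies and the energies all come from one level, B3LYP-D3(BJ)/def2-SVP in the gas phase; free energies are for ideal gases at 298.15 K, each species at 1 atm. A correction of +15.9 kcal/mol leads from this step's reaction energy of -54.3 kcal/mol in electronic energy to -38.4 kcal/mol in free energy. By itself the entropy term is +12.9 kcal/mol: of two molecules' translation and rotation only one molecule's is left in the product; the remaining +3.0 kcal/mol of the correction comes from zero-point energy and thermal enthalpy. For the 22,021 computed steps of whatever class in which two molecules become one, the largest with 28 non-hydrogen atoms, the middle one of the corrections is +18.1 kcal/mol; four in five stay between +16.1 kcal/mol and +19.7 kcal/mol; without a class to go by, the estimate is the electronic reaction energy plus 18.1 kcal/mol, give or take 2.0 kcal/mol. That count is mostly of cycloadditions, though, and a whole class of any kind can lie outside its margin, often at about 15 kcal/mol. Set apart as this class, 422 counted steps show a median correction of +16.9 kcal/mol, with +15.4 kcal/mol to +18.3 kcal/mol for four in five; this step lies inside that range. The class's rule gives a further step's reaction energy in free energy as its electronic reaction energy plus 16.9 kcal/mol, give or take 1.5 kcal/mol, that range's farthest reach from its median; neither margin says how accurate a reaction energy is at this level: each measures the spread of the correction. This step by the coarser rule: -36.2 kcal/mol, against -38.4 kcal/mol from the calculation, a gap of 2.2 kcal/mol, outside that rule's margin of 2.0 kcal/mol. By the class's rule the estimate is -54.3 kcal/mol plus 16.9 kcal/mol, or -37.4 kcal/mol: a gap of 1.0 kcal/mol to the computed -38.4 kcal/mol, inside that rule's margin of 1.5 kcal/mol; on this step the class's rule is the closer of the two.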